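On the board we have `CC[N+:1](=[CH2:3])[O-:9].C/[CH:5]=[N:2]/C>>CC[N:1]1[CH2:3][N:2](C)[C@H:5](C)[O:9]1`, and we begin with the bonds that have to be made and broken. C3-N2 and O9-C5 are the two new bonds. C3-N1 drops to a single bond, and N2-C5 drops to a single bond as well.

The step drawn here, read from left to right, is a 1,3-dipolar cycloaddition of a nitrone to an imine.

Let us take the partners slowly, atom by atom. In `CC[N+:1](=[CH2:3])[O-:9]`, N1 carries the ethyl group, the oxygen O9 and a double bond to the methylene end C3. N1 bears the positive formal charge and O9 the negative one. In `C/[CH:5]=[N:2]/C`, C5 carries a methyl group and one hydrogen, N2 carries the other methyl group, and a double bond joins the two atoms.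

On the right of the board, `CC[N:1]1[CH2:3][N:2](C)[C@H:5](C)[O:9]1` is a ring of five atoms with no formal charges. Going round it, we meet N1, C3, N2, C5 and O9, and then we are back at N1. Three of these atoms come from the first partner and two from the second. The ethyl group stays on N1, and the two methyl groups stay on N2 and C5. C5 is drawn as a stereocentre in the ring, and it carries its one hydrogen there.

Now we walk along the path, from the reactant end onward, and we agree on our terms as we set out. For all that comes, energies are given in electronic energy at B3LYP-D3(BJ)/def2-SVP in the gas phase, unless something else is named, and a barrier is counted from the complex of the two partners. In the same way, bond orders are Wiberg bond orders in the IAO basis and charges are IAO charges. Along the path the bonds change in one stage.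

Where do C3-N2 and O9-C5 stand near the reactant end? At 3% of the stretch of the path in which the bonds change the electronic energy at B3LYP-D3(BJ)/def2-SVP in the gas phase is 4.2 kcal/mol above the complex of the two partners, with C3-N2 at 2.56 Å (bond order 0.07), O9-C5 at 2.49 Å (0.07).

Where does the transition state lie? The transition state comes at 47% of the stretch of the path in which the bonds change.

How do C3-N2 and O9-C5 stand at that saddle point? At 47% of the stretch of the path in which the bonds change the electronic energy at B3LYP-D3(BJ)/def2-SVP in the gas phase is 13.8 kcal/mol above the complex of the two partners, with C3-N2 at 1.95 Å (bond order 0.45), O9-C5 at 2.14 Å (0.32).

How high is that saddle point? The calculation gives a barrier in electronic energy above the complex of the two partners at B3LYP-D3(BJ)/def2-SVP in the gas phase that comes to 13.8 kcal/mol. Right beside it stands a barrier in electronic energy above the complex of the two partners at ωB97M-V/def2-TZVP//B3LYP-D3(BJ)/def2-SVP in the gas phase that comes to 16.0 kcal/mol.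

How far have the two forming bonds come at the transition state? The two forming bonds have made 39% of their change in bond order at the transition state, on average: by that measure (under 40% early, over 60% late) it is early; where it lies on the way, in per cent of the stretch, is another measure.

We go on past the saddle point, towards the ring on the right of the board. Once more we look at C3-N2 and O9-C5. At 97% of the stretch of the path in which the bonds change the electronic energy at B3LYP-D3(BJ)/def2-SVP in the gas phase is 9.8 kcal/mol below the complex of the two partners, with C3-N2 at 1.47 Å (bond order 0.97), O9-C5 at 1.57 Å (0.82). The point at 97% of that stretch is not the path's end: its energy stands 4.7 kcal/mol above the minimum at the product end of the path. The step comes out with a reaction energy in electronic energy between the minima at the two ends of the path at B3LYP-D3(BJ)/def2-SVP in the gas phase that comes to -14.5 kcal/mol.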